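Take the reaction as drawn, `C[C:9]1=[C:2](C)[C@@H:7](C(F)F)[C:6]1=O>>C[C:9](/[C:2](C)=[CH:7]\C(F)F)=[C:6]=O`, and read off the groups. On the left you have a four-membered ring of C9, C2, C7 and C6. C9 and C2 share the ring's carbon-carbon double bond, and each of them carries one methyl group. C7 carries a hydrogen and a difluoromethyl group, and its four different substituents make it a stereocentre as drawn. C6 carries the carbonyl oxygen and is bonded to both C7 and C9.

As drawn, from left to right, this step is an electrocyclic ring opening of a cyclobutenone to a vinylketene.

Which bond is missing on the right? Compare the two drawings and you find that C6-C7 breaks, and with it the ring is open. No new bond appears between atoms that were apart on the left, and the three remaining ring bonds change their order. What happens at C6? C6-C9 rises to a double bond, and C6 now bears two double bonds, one to its oxygen and one to C9, which keeps its methyl group. What happens at the other end of the chain? C2-C7 rises to a double bond, and C9-C2 drops to a single bond. C7 now bears its hydrogen, its difluoromethyl group and that double bond to C2, and it is a stereocentre no longer. Across C2-C7, as drawn, the difluoromethyl group stands cis to C9.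

Gas phase, electronic energies, barriers from the reactant at its lowest located minimum; the geometries come from B3LYP-D3(BJ)/def2-SVP. The barrier of this step: 29.9 kcal/mol at B3LYP-D3(BJ)/def2-SVP; 32.4 kcal/mol at ωB97M-V/def2-TZVP; the move, +2.5 kcal/mol. The class's own record, 578 steps computed alike: a median move of +3.4 kcal/mol, eight of ten from +2.4 kcal/mol to +4.4 kcal/mol: this step lies inside that span. A next step of this class computed alike: its barrier at B3LYP-D3(BJ)/def2-SVP plus the class's median, give or take 1.0 kcal/mol, is what to expect at ωB97M-V/def2-TZVP: it held in eight of ten or more of these steps. For this step the sum is 33.3 kcal/mol and the barrier at ωB97M-V/def2-TZVP 32.4 kcal/mol: 0.9 kcal/mol apart, within the allowance.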